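I start from the drawing: `Fc1ccccc1[C:6]#[N+:9][S-:1].Cl[C:8]#[CH:2]>>Fc1ccccc1-[c:6]1[n:9][s:1][c:8](Cl)[cH:2]1`. As drawn, from left to right, this step is a 1,3-dipolar cycloaddition of a nitrile sulfide to an alkyne. Partner A is `Fc1ccccc1[C:6]#[N+:9][S-:1]`, which bears S1, C6 and N9, and partner B is `[CH:2]#[C:8]Cl`, which bears C2 and C8.

What came to the forecaster's mind at this sight? The forecaster thought of S1 as the soft, nucleophilic end of partner A. It thought of C6 as the electrophilic end. The forecaster reasoned that C2 would be the electrophilic end of partner B. It reasoned, probably mistakenly, that the chlorine would make C8 relatively rich in electrons; chlorine draws electrons from its own carbon, and its lone pairs push π density towards C2.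

I pause to read the drawing for myself. Partner A has C6 triple-bonded to N9, with a formal positive charge on N9 and a formal negative charge on S1. Partner B has a triple bond between C2 and C8. C2 carries the hydrogen, and C8 carries the chlorine. Two bonds form: C6-C2 and S1-C8. S1 stays bonded to N9. The product carries a five-membered ring. The fluorinated aryl ring stays attached to C6.

Back to the forecast and its two lengths. From the polarity it had assumed, the forecaster expected a charge mismatch between C6 and C2. It expected S1-C8 to remain long because sulfur is large. The forecaster guessed a length for each bond at the saddle point. Then comes the climb. The forecaster reasoned that the alkyne would have to bend. It judged partner B to be a reasonably activated partner. The forecaster guessed a single figure for the barrier above the complex of the two partners. It expected a central transition state.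

Now I open the calculation. I begin with the saddle point, and I want to be sure it is one. The optimised structure has a single imaginary frequency of 383i cm-1. The path has a single stage.

I take the carbon-carbon contact next. The calculation finds a C6-C2 distance of 2.34 Å at the transition state. The forecast of 2.35 Å for C6-C2 is 0.01 Å longer than the calculated value and counts as a hit.

Now the sulfur end. Here the structure holds an S1-C8 distance of 2.75 Å. The forecast of 2.45 Å for S1-C8 is 0.30 Å shorter than the calculated value.

I need the finished ring for scale. It has a C6-C2 distance of 1.44 Å at the product end of the path and an S1-C8 distance of 1.73 Å.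

How far have the bonds come? Lengths alone will not settle that for me, so I take a second measure. By bond order is meant the Wiberg bond order in the IAO basis, by charge the IAO charge, at B3LYP-D3(BJ)/def2-SVP. At the saddle point I read a bond order of 0.23 for C6-C2 at the transition state and a bond order of 0.20 for S1-C8. Inside the partners I read a bond order of 2.14 for C6-N9 and a bond order of 2.58 for C2-C8. The two forming bonds have made 18% of their change in bond order on average. C6-C2 and S1-C8 are about equally far along at the transition state. The blind forecast that the transition state would be central does not hold: the saddle point is early.

Then the motion across the saddle point. C6-C2 makes up 66% of the stretching of the two forming bonds in the imaginary mode, and S1-C8 makes up 34% of the stretching of the two forming bonds in the imaginary mode.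

Which way does charge go? I look at the frontier orbitals of each partner. Partner A offers the HOMO of partner A at -5.8 eV at B3LYP-D3(BJ)/def2-SVP and the LUMO of partner A at -2.1 eV at B3LYP-D3(BJ)/def2-SVP. Partner B offers the HOMO of partner B at -7.5 eV at B3LYP-D3(BJ)/def2-SVP and the LUMO of partner B at 0.9 eV at B3LYP-D3(BJ)/def2-SVP. The gap from the HOMO of partner A to the LUMO of partner B at B3LYP-D3(BJ)/def2-SVP, 6.8 eV, is larger than the gap from the HOMO of partner B to the LUMO of partner A at B3LYP-D3(BJ)/def2-SVP, 5.4 eV. Partner A has given up 0.06 e of charge at the transition state, and partner B has taken up 0.06 e of charge at the transition state.

I am ready for energies. Unless something else is named, an energy here is an enthalpy at ωB97M-V/def2-TZVP on geometries from B3LYP-D3(BJ)/def2-SVP in the gas phase, and a barrier is counted from the complex of the two partners. The whole step comes out with a reaction energy of -86.4 kcal/mol in enthalpy between the minima at the two ends of the path at ωB97M-V/def2-TZVP//B3LYP-D3(BJ)/def2-SVP in the gas phase.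

What does it cost to reach the saddle point? I split that cost by partner. The electronic distortion energy of partner B at B3LYP-D3(BJ)/def2-SVP in the gas phase, 8.8 kcal/mol, is smaller than that of partner A, 12.8 kcal/mol.

One height remains, the one I came for. Keeping the structures of the saddle point and of the minima on both sides as B3LYP-D3(BJ)/def2-SVP gave them, the barrier in enthalpy above the complex of the two partners in the gas phase is 12.6 kcal/mol at B3LYP-D3(BJ)/def2-SVP, 12.0 kcal/mol at B3LYP-D3(BJ)/6-31G(d), 12.7 kcal/mol at PBE0-D3(BJ)/def2-TZVP, 16.9 kcal/mol at ωB97X-D/6-311+G(d,p) and 15.5 kcal/mol at ωB97M-V/def2-TZVP. The blind forecast of 14.0 kcal/mol for the barrier in enthalpy above the complex of the two partners at ωB97M-V/def2-TZVP//B3LYP-D3(BJ)/def2-SVP in the gas phase lies 1.5 kcal/mol under the calculated value and counts as a hit.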